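On seeing the two structures, the forecaster pictured the azide as a three-atom unit and the carbon-carbon double bond as its two-atom partner. The step as drawn runs `COC(=O)[N:9]=[N+:3]=[N-:7].CCC(=O)/[CH:2]=[CH:6]\C>>CCC(=O)[C@H:2]1[N:9](C(=O)OC)[N:3]=[N:7][C@H:6]1C`. As drawn, from left to right, this step is a 1,3-dipolar cycloaddition of an azide to an alkene. Partner A is `COC(=O)[N:9]=[N+:3]=[N-:7]`, which bears N3, N7 and N9, and partner B is `C/[CH:6]=[CH:2]\C(=O)CC`, which bears C2 and C6. In partner A the ester group stands on N9, N3 is the central nitrogen with its formal positive charge, and N7 is the terminal nitrogen with its formal negative charge. In partner B the carbonyl group stands on C2, the methyl group stands on C6, and the two substituents lie cis across the double bond C2-C6. Two bonds form, N9-C2 and N7-C6, and a ring of five atoms closes. N9-N3 drops to a single bond, and so does C2-C6, while N3-N7 is drawn as a double bond on both sides.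

The forecaster reasoned that the ester group on N9 would withdraw density from the azide and, mistakenly, that this would leave the terminal nitrogen N7 as the more nucleophilic end, which in an azide is the substituted nitrogen, here N9. It reasoned that the carbonyl group would put the largest acceptor coefficient on C6, the carbon with the methyl group. On those premises the best overlap should pair N7 with C6, and the forecaster expected that bond to be considerably more developed than N9-C2. By the same reasoning, N9-C2 should be the longer of the two distances at the transition state, since it would join the deactivated nitrogen N9 to the carbon next to the carbonyl group. The forecaster judged both partners to be electron-poor, and it expected a mediocre orbital match. It expected the methyl group on C6 and the cis pattern to raise the barrier a little, and it expected the carbonyl group to help. The forecaster reasoned that both new bonds would still be long at the transition state and that the azide would be only partly bent; it concluded that the transition state should be central.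

Now the calculation. The level is ωB97M-V/def2-TZVP//B3LYP-D3(BJ)/def2-SVP in the gas phase, the energies are given in electronic energy and a barrier is counted from the separated molecules, unless something else is named. The path has a single stage. How high is the climb? Keeping the structures of the saddle point and of the minima on both sides as B3LYP-D3(BJ)/def2-SVP gave them, the barrier in electronic energy above the separated molecules in the gas phase is 12.9 kcal/mol at B3LYP-D3(BJ)/def2-SVP, 11.5 kcal/mol at B3LYP-D3(BJ)/6-31G(d), 16.7 kcal/mol at M06-2X/6-31G(d), 22.5 kcal/mol at M06-2X/def2-TZVP and 19.9 kcal/mol at ωB97M-V/def2-TZVP. The blind forecast of 23.0 kcal/mol for the barrier in electronic energy above the separated molecules at ωB97M-V/def2-TZVP//B3LYP-D3(BJ)/def2-SVP in the gas phase turned out 3.1 kcal/mol too high. For the whole step the calculation gives a -31.5 kcal/mol reaction energy in electronic energy between the separate, relaxed molecules of the two sides at ωB97M-V/def2-TZVP//B3LYP-D3(BJ)/def2-SVP in the gas phase.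

The reacting atoms of the transition state form a ring of five atoms, and its shape is s-cis: the carbonyl group on C2 has its oxygen on the same side of its bond to C2 as the double bond C2-C6. The optimised structure has N7-C6 at 2.04 Å at the transition state. The forecast of 2.05 Å for N7-C6 turned out 0.01 Å too long, which counts as a hit. For the other new bond, the structure shows N9-C2 at 2.17 Å. The forecast of 2.35 Å for N9-C2 turned out 0.18 Å too long. The ring closes with N9-C2 at 1.46 Å at the product end of the path and N7-C6 at 1.49 Å.

By bond order is meant the Wiberg bond order in the IAO basis, by charge the IAO charge, at B3LYP-D3(BJ)/def2-SVP. The two new bonds carry an N9-C2 bond order of 0.31 at the transition state and an N7-C6 bond order of 0.41. Inside the two partners stand an N9-N3 bond order of 1.35, a C2-C6 bond order of 1.44 and an N3-N7 bond order of 2.11. On charge, partner A has taken up 0.11 e of charge at the transition state, and partner B has given up 0.11 e of charge at the transition state. The atom N9 has -0.29 e on N9 at the reactant end of the path and -0.21 e on N9 at the transition state. Across the same new bond, C2 has -0.22 e on C2 at the reactant end of the path and -0.14 e on C2 at the transition state. The other pair begins with N7, which has -0.12 e on N7 at the reactant end of the path and -0.12 e on N7 at the transition state. Its carbon has -0.06 e on C6 at the reactant end of the path and -0.09 e on C6 at the transition state.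

How far have the two new bonds come? N9-C2 has made 32% of its change in bond order, and N7-C6 has made 42% of its change in bond order. The two forming bonds have made 37% of their change in bond order on average. The blind forecast that the transition state would be central does not hold: this is an early transition state.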